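Start with the drawing, the way anyone planning this ring would. The reaction, as drawn for the amide partner, is `C1C[N+:2]([O-:3])=[CH:4]C1.CC(=O)N(C)C[C:5]#[CH:7]>>CC(=O)N(C)C[C:5]1=[CH:7][C@H:4]2CCC[N:2]2[O:3]1`. The ring partner `[O-:3][N+:2]1=[CH:4]CCC1` is the same in both reactions: C4 is double-bonded to N2, and N2 carries O3, with a formal positive charge on N2 and a negative one on O3. The alkyne partner `[CH:7]#[C:5]CN(C)C(C)=O` has two reacting ends. C7 bears a hydrogen, and C5 bears the chain that gets changed.

In the acetyl(methyl)amino member, a single methylene on C5 leads to the amide nitrogen. In the (methoxycarbonyl)methyl member, `[CH:7]#[C:5]CCC(=O)OC`, two methylenes lead from C5 to the carbonyl carbon of the methyl ester. The methylene on C5 is common to both. The difference starts at the next atom along the chain, nitrogen in one and carbon in the other, two bonds from C5. In each reaction, two bonds form: C4-C7 and O3-C5.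

A chemist choosing between these two partners asks how high each barrier is and what each transition state looks like. From the structures one would expect little to separate them. The forecaster reasoned that neither group would be conjugated with the triple bond and that neither would change the alkyne's frontier orbitals strongly. The forecaster expected the nearby amide nitrogen to pull a little electron density from the alkyne and so to ease the barrier of the acetyl(methyl)amino member slightly. The forecaster judged such influences to be small and partly opposed. The two barriers would lie very close.

Unless something else is named, barriers are counted from the separated molecules and given in electronic energy, in the gas phase, at ωB97M-V/def2-TZVP//B3LYP-D3(BJ)/def2-SVP. On the size of the gap, the blind forecast of 0.6 kcal/mol for the gap between the two barriers in electronic energy above the separated molecules at ωB97M-V/def2-TZVP//B3LYP-D3(BJ)/def2-SVP in the gas phase came out 1.0 kcal/mol too small. The blind forecast that the two barriers would come out about the same does not hold: the barrier in electronic energy above the separated molecules at ωB97M-V/def2-TZVP//B3LYP-D3(BJ)/def2-SVP in the gas phase for the acetyl(methyl)amino member, 8.8 kcal/mol, is lower than that for the (methoxycarbonyl)methyl member, 10.4 kcal/mol. Set side by side in the calculation, the barrier in electronic energy above the separated molecules at ωB97M-V/def2-TZVP//B3LYP-D3(BJ)/def2-SVP in the gas phase of the acetyl(methyl)amino member lies 1.6 kcal/mol below that of the (methoxycarbonyl)methyl member.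

Now the transition states. In each member the reacting atoms form a ring of five atoms. The changed chain stands on C5. The next bond to ask about is O3-C5. In the optimised structures, O3-C5 at the transition state of the (methoxycarbonyl)methyl member, 2.16 Å, is longer than that bond at the transition state of the acetyl(methyl)amino member, 2.12 Å. The other new bond joins C4 to C7, the end of the alkyne bearing the hydrogen. Here, C4-C7 at the transition state of the acetyl(methyl)amino member, 2.17 Å, is longer than that bond at the transition state of the (methoxycarbonyl)methyl member, 2.13 Å.

How evenly do the two bonds develop? Bond orders are Wiberg bond orders in the IAO basis, at B3LYP-D3(BJ)/def2-SVP. On that measure, the two members are about the same in the mean share of their change in bond order that the two forming bonds have made and the synchronicity, all at the transition state. As for the position along the path, the transition state is early in both members.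

The products, `CC(=O)N(C)C[C:5]1=[CH:7][C@H:4]2CCC[N:2]2[O:3]1` and `COC(=O)CC[C:5]1=[CH:7][C@H:4]2CCC[N:2]2[O:3]1`, keep the five-membered ring of the starting partner and add a second ring holding O3, N2, C4, C5 and C7. For the step as a whole, the reaction energy in electronic energy between the separate, relaxed molecules of the two sides at ωB97M-V/def2-TZVP//B3LYP-D3(BJ)/def2-SVP in the gas phase for the acetyl(methyl)amino member, -53.8 kcal/mol, is lower than that for the (methoxycarbonyl)methyl member, -52.6 kcal/mol. A last pair of barriers comes from the method behind the geometries: the barrier in electronic energy above the separated molecules at B3LYP-D3(BJ)/def2-SVP in the gas phase for the (methoxycarbonyl)methyl member, 3.9 kcal/mol, and that for the acetyl(methyl)amino member, 3.4 kcal/mol, are about the same.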